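Question: for the addition of `C/C=C\N` to `C#CC(N)=O`, how high is the barrier, how long are the changing bonds at the saddle point, and where between the two sides does the transition state stand?

The forecaster could see the two reactants, the product `C#CC(C)C(N)C(N)=O`, and the list of bonds that change. It could not see any energy, any length or any bond order. With labels the reaction reads `C#[C:8][C:1](N)=O.C/[CH:4]=[CH:9]\N>>C#[C:8][CH:4](C)[CH:9](N)[C:1](N)=O`. In the reactant `C#[C:8][C:1](N)=O`, C1 is the amide carbon and C8 is the alkyne carbon bonded to it. In `C/[CH:4]=[CH:9]\N`, C4 bears the methyl group and C9 bears the amino group. Between reactants and product, C9-C1 forms, C4-C8 forms and C1-C8 breaks. The double bond C9-C4 drops to a single bond. The four labelled carbons make up a ring of four atoms at the transition state.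

The forecaster reasoned that breaking a carbon-carbon single bond inside so small a ring should be costly. It thought that orbital overlap in such a ring would be poor, and it expected the polar groups to ease this only in part. It therefore expected a barrier above that of an ordinary pericyclic addition. The forecaster judged that a sigma bond and a pi bond would be traded for two sigma bonds, and it expected a moderate release of energy from that trade. The forecaster concluded that the transition state should therefore be central. It pictured the breaking bond as clearly stretched there, and it expected the forming bond between the methyl-bearing carbon and the alkyne carbon to be still long.

Bond orders (Wiberg, IAO basis) and IAO charges are ours, at B3LYP-D3(BJ)/def2-SVP on the geometries of the RGD1 data set. The saddle point and the energies are that set's own: electronic energies at B3LYP-D3/TZVP in the gas phase, each side as the set optimised it, each molecule on its own. The set assigned the saddle point to this reaction with a trained classifier, and it reports no path followed from it at a DFT level.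

The answer begins with the geometry of the four-atom ring. For the bond between the methyl-bearing carbon and the alkyne carbon, the optimised saddle point has a C4-C8 distance of 2.03 Å at the transition state. On this length, the forecast of 2.20 Å for C4-C8 was 0.17 Å too long. The bond that breaks comes next: the same structure shows a C1-C8 distance of 1.62 Å. The forecast of 2.02 Å for C1-C8 was 0.40 Å too long. The third side of the ring, joining the amino-bearing carbon to the amide carbon, appears as a C9-C1 distance of 1.67 Å.

The bond orders tell how far each bond has come. C9-C1 has made 79% of its change in bond order, while C4-C8 has made 33% of its change in bond order. For the breaking bond, C1-C8 has made 25% of its change in bond order. Over all of them, the three forming and breaking bonds have made 46% of their change in bond order on average. As to the place of the saddle point between the two sides, the blind forecast that the transition state would be central holds: the transition state is central.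

The energies remain. Between reactants and product the calculation finds a -24.9 kcal/mol reaction energy. For the back reaction there is a reverse barrier above the product that comes to 97.6 kcal/mol. In the forward direction the saddle point stands as a 72.7 kcal/mol barrier above the separate reactants. Concerning that height, the blind forecast of 55.0 kcal/mol for the barrier was 17.7 kcal/mol too low.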